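`COC[C:1](=[C:7]=[O:4])[C:6](C)=[O:10].C[C:8]#[CH:3]>>COC[c:1]1[c:7](=[O:4])[cH:3][c:8](C)[o:10][c:6]1C`

`COC[C:1](=[C:7]=[O:4])[C:6](C)=[O:10].CO[C:8]#[CH:3]>>COC[c:1]1[c:7](=[O:4])[cH:3][c:8](OC)[o:10][c:6]1C`

One class holds both reactions shown: taken from left to right as drawn, either one is a [4+2] cycloaddition of an alpha-oxoketene with an alkyne to a 4H-pyran-4-one.

Only the group on C8 differs: a methyl group in the methyl member, a methoxy group in the methoxy member. On the left-hand side of each reaction stand two molecules. One is the same in both members: C1 carries the methoxymethyl chain and is doubly bonded to C7, which is doubly bonded to O4, and C1 also carries C6, an acetyl carbon with its double bond to O10. The other is a terminal alkyne with the triple bond C8-C3, and C3 carries the hydrogen. On the right-hand side stands one molecule with a six-membered ring. The ring runs O10, C6, C1, C7, C3, C8 and back to O10.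

For both members, two new bonds appear on the right: O10-C8 forms and C7-C3 forms. No bond between two atoms is gone outright. C1-C7 drops to a single bond, O10-C6 drops to a single bond, C8-C3 drops to a double bond, and C6-C1 rises to a double bond. The changed group sits directly on C8, an atom whose bonds change, on both sides: on the left at the substituted end of the triple bond, on the right on the ring carbon between O10 and C3. In the methoxy member, its oxygen is the atom attached to C8.

Which member has the lower, that is the more negative, reaction energy is said only for differences above 1.0 kcal/mol; the reaction energies compared are electronic ones, from the single level B3LYP-D3(BJ)/def2-SVP; the four numbers rest on the structures optimised in the gas phase; a reaction energy is, for both members, the difference between the separate, relaxed molecules of the two sides, left-hand side subtracted from right-hand side. Taken in the gas phase, the reaction energy is -64.9 kcal/mol in the methyl member's case and -77.1 kcal/mol in the methoxy member's; the methoxy member's reaction energy is the lower of the two, by 12.2 kcal/mol. The methyl member has a reaction energy of -63.6 kcal/mol in a conductor-like polarizable continuum model of acetonitrile, the methoxy member one of -76.1 kcal/mol: the methoxy member is lower in reaction energy by 12.5 kcal/mol. Run the methoxy member's reaction forwards and the methyl member's backwards, on paper: the energy of that exchange is the methoxy member's reaction energy less the methyl member's. As the medium changes, the methyl member's reaction energy shifts by +1.3 kcal/mol, the methoxy member's by +1.0 kcal/mol; the difference between the two changes by 0.3 kcal/mol, from -12.2 kcal/mol to -12.5 kcal/mol. From 231 reactions of this class 335 pairs were formed and counted: the median sizes are 0.9 kcal/mol for the shift of a reaction energy and 0.4 kcal/mol for the change of a difference; in eight pairs out of ten the change stays at 1.1 kcal/mol or less; for the 218 pairs that can be ranked in the gas phase, the ranking in the conductor-like model of acetonitrile is the same in 197, reversed in 1 and too close to call in 20; this pair is one of the pairs counted for the class. If a pair is a new one of this class, the difference in the gas phase serves as the estimate in the conductor-like model of acetonitrile, to within 1.1 kcal/mol eight times out of ten; in 197 of the 218 ranked pairs the lower member stays the same; single reaction energies are shifted at least twice as much, 0.9 kcal/mol against 0.4 kcal/mol in the median; whether the continuum model is right in itself, these counts do not say. In this pair the difference changes by 0.3 kcal/mol, within the rule's 1.1 kcal/mol; and the methoxy member keeps the lower reaction energy from the gas phase to the conductor-like model of acetonitrile.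

How often such an estimate holds was counted on some computed cases of the class; for further cases it may hold less often.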